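`C[C:7](/[CH:3]=[N:5]/c1ccncc1)=[N+:1]=[N-:4]`

The atoms that react lie along one open chain. C7 carries a methyl group and the diazo unit, whose N1 is bonded to C7 and whose N4 stands at the terminus; as drawn, N1 bears the formal positive charge and N4 the formal negative charge. C7 is also bonded to C3, which bears one hydrogen and is double-bonded to the imine nitrogen N5. N5 carries a pyridine ring, joined through the ring carbon opposite the pyridine nitrogen. The reaction as drawn is `C[C:7](/[CH:3]=[N:5]/c1ccncc1)=[N+:1]=[N-:4]>>C[c:7]1[cH:3][n:5](-c2ccncc2)[n:4][n:1]1`. As drawn, from left to right, this step is a ring closure of an alpha-diazoimine to a 1,2,3-triazole. N5-N4 is the new bond, and it joins the two ends of the chain. The product ring holds five atoms, three nitrogens and two carbons. The methyl group stays on C7, the hydrogen on C3 and the pyridine ring on N5.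

How high is the saddle point on the way to this ring? And what happens to that height as one kind of energy replaces another? The level is ωB97M-V/def2-TZVP//B3LYP-D3(BJ)/def2-SVP in the gas phase and the energies are given in electronic energy, unless something else is named; a barrier is counted from the minimum at the reactant end of the path. For this step the calculation finds a barrier of 9.1 kcal/mol in electronic energy above the minimum at the reactant end of the path at ωB97M-V/def2-TZVP//B3LYP-D3(BJ)/def2-SVP in the gas phase.

The bare electronic energy leaves out the zero-point energy of the vibrations. With that term included, the step has a barrier of 8.9 kcal/mol in electronic energy with zero-point energy above the minimum at the reactant end of the path at ωB97M-V/def2-TZVP//B3LYP-D3(BJ)/def2-SVP in the gas phase. Next comes the enthalpy. Here the step carries a barrier of 8.3 kcal/mol in enthalpy above the minimum at the reactant end of the path at ωB97M-V/def2-TZVP//B3LYP-D3(BJ)/def2-SVP in the gas phase. Then comes the free energy, with every vibration treated as harmonic. This gives a barrier of 9.9 kcal/mol in free energy (harmonic, 1 atm) above the minimum at the reactant end of the path at ωB97M-V/def2-TZVP//B3LYP-D3(BJ)/def2-SVP in the gas phase. Going from electronic energy to free energy (harmonic, 1 atm) at B3LYP-D3(BJ)/def2-SVP in the gas phase moves the barrier, counted from the minimum at the reactant end of the path, by 0.8 kcal/mol, which counts as about the same.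

The treatment of low modes after Grimme gives each vibration an entropy between that of a harmonic oscillator and that of a free rotor, the closer to the rotor the softer the vibration, while zero-point energy and enthalpy stay harmonic. With this treatment the step has a barrier of 9.6 kcal/mol in free energy (low modes after Grimme, 1 atm) above the minimum at the reactant end of the path at ωB97M-V/def2-TZVP//B3LYP-D3(BJ)/def2-SVP in the gas phase.

The remaining change concerns the standard state. Under the new standard state the step shows a barrier of 9.9 kcal/mol in free energy (harmonic, 1 M) above the minimum at the reactant end of the path at ωB97M-V/def2-TZVP//B3LYP-D3(BJ)/def2-SVP in the gas phase and a barrier of 9.6 kcal/mol in free energy (low modes after Grimme, 1 M) above the minimum at the reactant end of the path at ωB97M-V/def2-TZVP//B3LYP-D3(BJ)/def2-SVP in the gas phase.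

Where does the step lead? The path ends at the ring, `Cc1cn(-c2ccncc2)nn1`. For the reaction as a whole the calculation arrives at a -19.8 kcal/mol reaction energy in electronic energy between the minima at the two ends of the path at B3LYP-D3(BJ)/def2-SVP in the gas phase. Its companion figure is a -24.6 kcal/mol reaction energy in electronic energy between the minima at the two ends of the path at ωB97M-V/def2-TZVP//B3LYP-D3(BJ)/def2-SVP in the gas phase.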